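`CC(C)O[C:4]([N:3](C)[CH2:9][CH:2]=[CH2:5])=[CH2:7]`

C7-C5 has to form and N3-C9 has to break. Along the way C4-N3 rises to a double bond, C9-C2 rises to a double bond, C7-C4 drops to a single bond and C2-C5 drops to a single bond. Two reactions of this kind stand side by side, and they differ in one group, the one on C4: an isopropoxy group in `CC(C)O[C:4]([N:3](C)[CH2:9][CH:2]=[CH2:5])=[CH2:7]` and a 2-pyridyl group in `C[N:3]([CH2:9][CH:2]=[CH2:5])[C:4](c1ccccn1)=[CH2:7]`. C4 gains no new neighbour and loses none. It stands between N3, which carries the bond that breaks, and C7, which carries the bond that forms. The varied group therefore sits on a reacting atom, right beside both of those ends.

A sceptic wants three things settled before accepting any account of this change. Does the group touch the barrier at all? Does it alter what the transition state looks like? And where does each reaction end?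

The barrier comes first, and it needs a convention: what follows is electronic energy at ωB97M-V/def2-TZVP on geometries from B3LYP-D3(BJ)/def2-SVP in the gas phase wherever nothing else is named, with each barrier counted from the reactant at its lowest located minimum. In the calculation, from the 2-pyridyl member to the isopropoxy member the barrier in electronic energy above the reactant at its lowest located minimum at ωB97M-V/def2-TZVP//B3LYP-D3(BJ)/def2-SVP in the gas phase goes down by 1.6 kcal/mol, from 38.5 kcal/mol to 36.9 kcal/mol.

Now the saddle points themselves, and again the terms have to be fixed: charges are IAO charges and bond orders are Wiberg bond orders in the IAO basis, at B3LYP-D3(BJ)/def2-SVP. In each member the reacting atoms form a chair ring of six atoms. Where on the path does that structure lie? For this pair, the transition state is central in both members. Is one of the two bonds further along? Take N3-C9 against C7-C5, member by member. At the transition state of the isopropoxy member, N3-C9 and C7-C5 are about equally far along, and N3-C9 and C7-C5 are about equally far along at the transition state of the 2-pyridyl member. What of the remaining measures of progress and charge? The two members are about the same in the mean share of their change in bond order that the two forming and breaking bonds have made, the charge on C9, the charge on C5 and the synchronicity, all at the transition state.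

Next comes N3, one of the two atoms beside C4. The calculation shows N3 with a charge of -0.28 e at the transition state of the isopropoxy member and N3 with a charge of -0.26 e at the transition state of the 2-pyridyl member.

Where does each reaction end? On the product side, the reaction energy in electronic energy between the separate, relaxed molecules of the two sides at ωB97M-V/def2-TZVP//B3LYP-D3(BJ)/def2-SVP in the gas phase for the 2-pyridyl member, -6.6 kcal/mol, is higher than that for the isopropoxy member, -12.4 kcal/mol. What does the method behind the geometries say of the two barriers? There, the barrier in electronic energy above the reactant at its lowest located minimum at B3LYP-D3(BJ)/def2-SVP in the gas phase for the isopropoxy member, 33.0 kcal/mol, is lower than that for the 2-pyridyl member, 34.1 kcal/mol.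

That leaves C7, the other atom beside C4 and one end of the forming bond. In the optimised structures, the charge on C7 at the transition state of the 2-pyridyl member, -0.29 e, is more positive than that at the transition state of the isopropoxy member, -0.36 e.

Does the charge on C7 at the transition state go along with the barrier here?

In this pair the lower barrier in electronic energy above the reactant at its lowest located minimum at ωB97M-V/def2-TZVP//B3LYP-D3(BJ)/def2-SVP in the gas phase goes with the more negative charge on C7 at the transition state.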